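Let us start with what is on the board. The first molecule is `[O-:4][N+:9]1=[CH:5]CCC1`, a ring of five atoms: N9 and four carbons. N9 carries O4, which is drawn with the negative charge, and N9 itself is drawn with the positive charge and a double bond to C5. C5 bears one hydrogen, and its other carbon neighbour is a ring methylene group. The second molecule is `[CH:1]#[C:7]C(F)F`. Its triple bond runs between C7 and C1: C7 carries the difluoromethyl group, and C1 carries a hydrogen.

With labels on the reacting atoms, here is one way the two can join: `C1C[N+:9]([O-:4])=[CH:5]C1.FC(F)[C:7]#[CH:1]>>FC(F)[C:7]1=[CH:1][O:4][N:9]2CCC[C@@H:5]21`. C5 and O4 are the two ends that need partners, and C7 and C1 are the two carbons on offer, so we have a fork. On the path we call substituted carbon at carbon, C5-C7 forms and O4-C1 forms, and the product is `FC(F)[C:7]1=[CH:1][O:4][N:9]2CCC[C@H:5]12`. On the path we call substituted carbon at oxygen, C5-C1 forms and O4-C7 forms, and the product is `FC(F)[C:7]1=[CH:1][C@@H:5]2CCC[N:9]2[O:4]1`. Two bonds form on each path. C5-N9 drops to a single bond on both, and the bond between C7 and C1 is drawn triple in the alkyne and double in both products. The reacting atoms make a ring of five atoms at the transition state of either path.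

What should one expect from these structures alone, with no numbers in hand? The forecaster reasoned that the ring frame on C5 would make its new carbon-carbon bond the more demanding of the two. It reasoned that the slender oxygen end would tolerate a substituted partner. The forecaster expected that C5 would pair with the bare terminal carbon C1 and that O4 would take the substituted C7. It thought that the two carbon-fluorine bonds of the difluoromethyl group would polarize the alkyne and that this would pull toward O4 on C1 and C5 on C7. It reasoned that the group was a saturated carbon with no conjugation to the triple bond. The forecaster judged that this polarization would narrow the preference of C5 for the hydrogen-bearing carbon and would leave it standing. The forecaster expected that the substituted carbon at oxygen path would have the lower barrier, and it guessed a size for the gap.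

For the energies, what follows is electronic energy at ωB97M-V/def2-TZVP on geometries from B3LYP-D3(BJ)/def2-SVP in the gas phase wherever nothing else is named, with each barrier counted from the separated molecules. As for the two barriers, the blind forecast that the substituted carbon at oxygen path would have the lower barrier does not hold: the barrier in electronic energy above the separated molecules at ωB97M-V/def2-TZVP//B3LYP-D3(BJ)/def2-SVP in the gas phase on the substituted carbon at oxygen path, 8.0 kcal/mol, is higher than that on the substituted carbon at carbon path, 6.6 kcal/mol. The blind forecast of 1.3 kcal/mol for the gap by which the substituted carbon at oxygen path would lie below the other, both barriers taken in electronic energy above the separated molecules at ωB97M-V/def2-TZVP//B3LYP-D3(BJ)/def2-SVP in the gas phase, came out 2.7 kcal/mol too large. The substituted carbon at carbon path is favoured over the substituted carbon at oxygen path, of the paths computed: in the calculation, the barrier in electronic energy above the separated molecules at ωB97M-V/def2-TZVP//B3LYP-D3(BJ)/def2-SVP in the gas phase of the substituted carbon at oxygen path lies 1.4 kcal/mol above that of the substituted carbon at carbon path.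

Now we walk back to the two transition states and see how each is built. Before we speak of how far bonds have moved, we fix the terms: the charges are IAO charges and the bond orders are of Wiberg's kind, in the IAO basis, at B3LYP-D3(BJ)/def2-SVP. The transition state is early in both paths. How evenly do the two forming bonds advance? C5-C7 and O4-C1 are about equally far along at the transition state of the substituted carbon at carbon path. Side by side, the synchronicity at the transition state of the substituted carbon at carbon path, 1.00, is larger than that at the transition state of the substituted carbon at oxygen path, 0.91.

Now the ring partner, where C5 and O4 take part on both paths. The two paths are about the same in the mean share of their change in bond order that the two forming bonds have made, the charge on C5 and the charge on O4, all at the transition state. The alkyne carbons come next. The calculation shows C7 with a charge of -0.16 e at the transition state of the substituted carbon at carbon path and C1 with a charge of -0.11 e. On the rival path we find C7 with a charge of -0.02 e at the transition state of the substituted carbon at oxygen path and C1 with a charge of -0.25 e.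

We turn to the two products at the end of the paths. The reaction energy in electronic energy between the separate, relaxed molecules of the two sides at ωB97M-V/def2-TZVP//B3LYP-D3(BJ)/def2-SVP in the gas phase on the substituted carbon at oxygen path, -54.0 kcal/mol, is higher than that on the substituted carbon at carbon path, -56.6 kcal/mol. One comparison remains on the board: the barrier in electronic energy above the separated molecules at B3LYP-D3(BJ)/def2-SVP in the gas phase on the substituted carbon at carbon path, 0.7 kcal/mol, is lower than that on the substituted carbon at oxygen path, 3.6 kcal/mol.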